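I start from one structure, `C=CCSC(=C)c1ccco1`, and end at one product, `C=CCCC(=S)c1ccco1`, and the calculation offers two routes between them. The whole change, with labels on the reacting atoms, is `c1coc([C:1]([S:5][CH2:9][CH:6]=[CH2:2])=[CH2:8])c1>>c1coc([C:1](=[S:5])[CH2:8][CH2:2][CH:6]=[CH2:9])c1`. Reading the drawing, C1 carries the furan ring, a double bond to the methylene end C8, and S5, and S5 holds the allyl chain C9, C6, C2. C8-C2 forms and S5-C9 breaks. C1-S5 rises to a double bond and C9-C6 rises to a double bond. C8-C1 drops to a single bond and C6-C2 drops to a single bond. The furan ring is drawn the same on both sides. That list of bonds belongs to both routes. What differs is the name: the six reacting atoms C8, C1, S5, C9, C6 and C2 form a ring at the transition state, and that ring is a chair on one path and a boat on the other. So the questions for me are plain ones. How long are the two changing bonds at each transition state? How high is each barrier? Which path comes out ahead, and by how much? Where do the two transition states part company?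

Take the chair path first. At its transition state the optimised structure has 2.11 Å for C8-C2 and 2.27 Å for S5-C9 at the chair transition state. Now the boat path, with the same six atoms and the same two bonds on the move. Its optimised structure has 2.21 Å for C8-C2 and 2.39 Å for S5-C9 at the boat transition state.

With both geometries in hand, the energies come next. Unless something else is named, an energy here is an electronic energy at ωB97M-V/def2-TZVP on geometries from B3LYP-D3(BJ)/def2-SVP in the gas phase, and a barrier is counted from the reactant at its lowest located minimum. Setting the two paths against each other, from the boat path to the chair path the barrier in electronic energy above the reactant at its lowest located minimum at ωB97M-V/def2-TZVP//B3LYP-D3(BJ)/def2-SVP in the gas phase goes down by 6.5 kcal/mol, from 29.6 kcal/mol to 23.1 kcal/mol. On that basis, the chair path is favoured over the boat path, of the paths computed. The optimisation step carries its own barriers as well, and I want them beside the first pair: the barrier in electronic energy above the reactant at its lowest located minimum at B3LYP-D3(BJ)/def2-SVP in the gas phase on the chair path, 16.4 kcal/mol, is lower than that on the boat path, 21.5 kcal/mol. What about the end of the reaction, where both paths arrive at `C=CCCC(=S)c1ccco1`? The reaction energy in electronic energy between the separate, relaxed molecules of the two sides at ωB97M-V/def2-TZVP//B3LYP-D3(BJ)/def2-SVP in the gas phase on the boat path, -5.7 kcal/mol, and that on the chair path, -5.7 kcal/mol, are about the same.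

The next questions concern how far the bonds have moved and where the charge sits, and by bond order is meant the Wiberg bond order in the IAO basis, by charge the IAO charge, at B3LYP-D3(BJ)/def2-SVP. Where on the path do the two transition states stand? The transition state is central in both paths. How do the bond being made and the bond being broken compare on the chair path? At the chair transition state, S5-C9 and C8-C2 are about equally far along. Now the lengths, one bond at a time. For the new bond, C8-C2 at the chair transition state, 2.11 Å, is shorter than that bond at the boat transition state, 2.21 Å. For the bond on its way out, S5-C9 at the chair transition state, 2.27 Å, is shorter than that bond at the boat transition state, 2.39 Å.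

Then the charges around the ring. Three of the ring carbons can be set aside in one line: the two paths are about the same in the charge on C8, the charge on C9 and the charge on C2, all at the transition state. Sulfur is where the two paths differ: the charge on S5 at the chair transition state, -0.03 e, is more positive than that at the boat transition state, -0.07 e. Does the charge on S5 at the transition state go along with the barrier here? In this pair the lower barrier in electronic energy above the reactant at its lowest located minimum at ωB97M-V/def2-TZVP//B3LYP-D3(BJ)/def2-SVP in the gas phase goes with the less negative charge on S5 at the transition state.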